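Reading the drawing `CCC(=O)C[CH2:5][C:6](C)(C)[Se@@:9](C)=[O:3]>>CCC(=O)C[CH:5]=[C:6](C)C.C[Se:9][OH:3]` from the left, C6 carries two methyl groups and the selenium atom Se9, and its neighbour C5 is a methylene carbon holding H5. As drawn, from left to right, this step is a selenoxide syn elimination. Se9 also carries a methyl group and O3, drawn doubly bonded to it. Along the chain, C5 is joined to a second methylene carbon, and that one to the carbonyl carbon of a ketone with an ethyl group on its other side. Counting along the bonds, H5 and O3 are linked through C5, C6 and Se9. Two bonds break, H5-C5 and C6-Se9, and one forms, H5-O3. The C5-C6 bond rises to a double bond. In the new alkene `CCC(=O)C[CH:5]=[C:6](C)C`, C5 bears one hydrogen and the chain to the ketone, and C6 bears its two methyl groups. The other product, `C[Se:9][OH:3]`, has the former H5 on O3, and O3 is singly bonded to Se9. The geometries come from B3LYP-D3(BJ)/def2-SVP; the barriers, electronic energies in the gas phase, count from the reactant at its lowest located minimum. From M06-2X/def2-TZVP to ωB97M-V/def2-TZVP this step's barrier goes from 24.3 kcal/mol to 24.4 kcal/mol: by +0.1 kcal/mol. The median move among 151 steps of its class computed alike is +0.7 kcal/mol; eight of ten are found in the span from +0.4 kcal/mol to +1.1 kcal/mol: this step lies under the lower end of that span. The barrier at ωB97M-V/def2-TZVP of a next step computed alike is estimated by its barrier at M06-2X/def2-TZVP with the class's median added, give or take 0.4 kcal/mol: eight of ten or more of the counted steps lay inside. If nothing is added, this step's barrier at M06-2X/def2-TZVP is 0.1 kcal/mol off the one at ωB97M-V/def2-TZVP; counting the median in, the sum is 25.0 kcal/mol, the distance 0.6 kcal/mol: outside the allowance; here the barrier at M06-2X/def2-TZVP taken as it is lies nearer than the sum. The 151 steps counted include this step.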